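In `C=C/[CH:9]=[CH:4]\[CH:2]=[CH:7]/[CH2:6]OC(F)(F)F>>C=C[CH2:9]/[CH:4]=[CH:2]\[CH:7]=[CH:6]\OC(F)(F)F`, the bond H6-C9 has to be made and the bond H6-C6 has to be broken. The step drawn here, read from left to right, is a [1,5]-sigmatropic hydrogen shift.

What is the reactant? `C=C/[CH:9]=[CH:4]\[CH:2]=[CH:7]/[CH2:6]OC(F)(F)F` is an open chain of seven carbons with no ring. It carries three carbon-carbon double bonds, each separated from the next by one single bond: that of the vinyl group at one end of the chain, then C4-C9, then C7-C2. The other end of the chain is C6, and it is joined by a single bond to C7.

What sits at the reacting atoms? C6 is a methylene carbon: it bears H6, a second hydrogen and the oxygen of a trifluoromethoxy group. The three fluorine atoms stand on the carbon beyond that oxygen, and none is bonded to a reacting atom. C9 bears one hydrogen and the vinyl group, while C4, C2 and C7 each bear one hydrogen. As drawn, the chain runs cis across both C4-C9 and C7-C2.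

What happens to the carbons between C6 and C9? The chain C6, C7, C2, C4, C9 has its double and single bonds exchanged. C4-C9 drops to a single bond and C2-C4 rises to a double bond. C7-C2 drops to a single bond and C6-C7 rises to a double bond.

What is new in the product, `C=C[CH2:9]/[CH:4]=[CH:2]\[CH:7]=[CH:6]\OC(F)(F)F`? C9 is now a methylene carbon, bearing the former H6, its original hydrogen and the vinyl group. C6 now bears one hydrogen and the oxygen on a new double bond. The chain runs cis across the new C2-C4 double bond, and C2 and the oxygen stand trans across C6-C7.

Both barriers count from the reactant at its lowest located minimum, at B3LYP-D3(BJ)/def2-SVP, with geometries and harmonic frequencies of that level, as an ideal gas at 298.15 K and 1 atm; in this class one molecule passes through the saddle point. Added here are the changes in zero-point energy and thermal enthalpy and the entropy term, which is minus the temperature times the change in entropy. This reaction's barrier: 36.7 kcal/mol in electronic energy, 34.4 kcal/mol in free energy; the correction is -2.3 kcal/mol. 610 reactions counted for the class: a median correction of -1.9 kcal/mol, four in five between -2.9 kcal/mol and -1.1 kcal/mol; here it lies inside that range. Among these reactions a correction of -1.9 kcal/mol brought the electronic barrier to the one in free energy, within a margin of 1.0 kcal/mol, in at least four cases in five. Here: 36.7 kcal/mol less 1.9 kcal/mol leaves 34.8 kcal/mol, against 34.4 kcal/mol computed: 0.4 kcal/mol apart, inside the margin.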